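The ring of `C[c:9]1[n:8][n:1][cH:5][n:3][n:6]1` has six atoms, four of them nitrogen and two of them carbon. One ring carbon, C9, carries a methyl group, and the other, C5, carries a hydrogen. C9 is bonded to N8 and N6, and C5 is bonded to N1 and N3. In the alkene `CO/[CH:11]=[CH:2]/[N+](=O)[O-]`, C11 carries a methoxy group and C2 carries a nitro group, and each of these two carbons also has a hydrogen.

Written out with labels on the reacting atoms, the step is `C[c:9]1[n:8][n:1][cH:5][n:3][n:6]1.CO/[CH:11]=[CH:2]/[N+](=O)[O-]>>CO[C@H:11]1[C@H:5]2[N:1]=[N:8][C@:9](C)([N:6]=[N:3]2)[C@@H:2]1[N+](=O)[O-]`. The step drawn here, read from left to right, is a Diels-Alder reaction of an azine with an alkene.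

Two bonds form, C9-C2 and C5-C11. The carbon with the methyl group is joined to the carbon with the nitro group, and the ring carbon with the hydrogen is joined to the carbon with the methoxy group. All three groups stay on their atoms: methyl on C9, nitro on C2, methoxy on C11. In the product as drawn, C9 and C5 are linked by three bridges of two atoms each: N8 and N1, N6 and N3, C2 and C11. N8-N1 and N6-N3 are drawn there as double bonds, and C2-C11 as a single bond. C9-N8, C9-N6, N1-C5 and N3-C5 are drawn there as single bonds.

For the numbers on this path, the level here is B3LYP-D3(BJ)/def2-SVP in the gas phase and the kind of energy electronic energy, save where another is named; a barrier is measured from the complex of the two partners. For the bonds, the charges are IAO charges and the bond orders are of Wiberg's kind, in the IAO basis.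

The atoms to watch are C9 and C2, and C5 and C11. 5% into the stretch of the path in which the bonds change, the electronic energy at B3LYP-D3(BJ)/def2-SVP in the gas phase stands at 11.1 kcal/mol above the complex of the two partners; C9-C2 is 2.58 Å long (bond order 0.06), C5-C11 is 2.59 Å long (0.05).

Where does the transition state lie? The transition state lies at 56% of the stretch of the path in which the bonds change.

How high is it? The calculation gives a barrier of 26.4 kcal/mol at B3LYP-D3(BJ)/def2-SVP in the gas phase, in electronic energy, above the complex of the two partners. Right beside it stands a barrier of 28.2 kcal/mol at ωB97M-V/def2-TZVP//B3LYP-D3(BJ)/def2-SVP in the gas phase, in electronic energy, above the complex of the two partners.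

How far have the two forming bonds come at that saddle point? The two forming bonds have made 45% of their change in bond order at the transition state, on average: by that measure (under 40% early, over 60% late) it is central; where it lies on the way, in per cent of the stretch, is another measure. Along the path the bonds change in one stage.

The atoms to read once again are C9 and C2, and C5 and C11. 100% into the stretch of the path in which the bonds change, the electronic energy at B3LYP-D3(BJ)/def2-SVP in the gas phase stands at 4.2 kcal/mol above the complex of the two partners; C9-C2 is 1.62 Å long (bond order 0.89), C5-C11 is 1.67 Å long (0.84). At 100% of that stretch the path is not yet at its end: the energy there lies 5.2 kcal/mol above the minimum at the product end of the path. The step has a -1.0 kcal/mol reaction energy at B3LYP-D3(BJ)/def2-SVP in the gas phase, in electronic energy, between the minima at the two ends of the path. On the same geometries the more reliable ωB97M-V/def2-TZVP gives this step a reaction energy of -7.9 kcal/mol.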